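`CC[c:8]1o[cH:7][cH:9][cH:6]1.FC[CH:3]=[O:4]`

A ring of six reacting atoms, C3, O4, C8, C6, C9 and C7, carries the bond changes at the exo saddle point of this step: `CC[c:8]1o[cH:7][cH:9][cH:6]1.FC[CH:3]=[O:4]>>CC[C@:8]12O[C@H:7]([CH:9]=[CH:6]1)[C@@H:3](CF)[O:4]2`. As drawn, from left to right, this step is a hetero-Diels-Alder reaction of a diene with a heterodienophile. In `CC[c:8]1[cH:6][cH:9][cH:7]o1`, the five-membered ring holds C6, C7, C8, C9 and one oxygen, and an ethyl group stands on C8. In `[O:4]=[CH:3]CF`, C3 is double-bonded to O4 and bears the fluoromethyl group. Two bonds form, C7-C3 and C8-O4. C3-O4 drops to a single bond, C7-C9 and C6-C8 drop to single bonds, and C9-C6 rises to a double bond. The ring oxygen stays bonded to C7 and C8; in `CC[C@@:8]12[CH:6]=[CH:9][C@@H:7](O1)[C@@H:3](CF)[O:4]2` it bridges these two carbons, while O4 and C3 form a second bridge between them.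

The saddle point and the minima on both sides were optimised at B3LYP-D3(BJ)/def2-SVP, and each further level here is a single point on those geometries. How high is the barrier at the level of the geometries, what is the reaction energy, and how far do these numbers differ at the other levels? The setting, unless another is named: electronic energy, B3LYP-D3(BJ)/def2-SVP, the gas phase, with a barrier measured from the separated molecules. The geometry level yields a 15.6 kcal/mol barrier at B3LYP-D3(BJ)/def2-SVP in the gas phase, in electronic energy, above the separated molecules. For the step as a whole, the calculation arrives at a reaction energy of -1.0 kcal/mol at B3LYP-D3(BJ)/def2-SVP in the gas phase, in electronic energy, between the separate, relaxed molecules of the two sides.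

What do the single points assign to those geometries? One of them returns a 12.1 kcal/mol barrier at PBE0-D3(BJ)/def2-SVP//B3LYP-D3(BJ)/def2-SVP in the gas phase, in electronic energy, above the separated molecules. For the overall step, it has a reaction energy of -8.5 kcal/mol at PBE0-D3(BJ)/def2-SVP//B3LYP-D3(BJ)/def2-SVP in the gas phase, in electronic energy, between the separate, relaxed molecules of the two sides. From B3LYP-D3(BJ)/def2-SVP to PBE0-D3(BJ)/def2-SVP//B3LYP-D3(BJ)/def2-SVP the barrier, counted from the separated molecules, falls by 3.5 kcal/mol; both barriers are in electronic energy in the gas phase. The other single point returns an 18.9 kcal/mol barrier at ωB97X-D/6-311+G(d,p)//B3LYP-D3(BJ)/def2-SVP in the gas phase, in electronic energy, above the separated molecules. Its value for the overall step is a reaction energy of -1.7 kcal/mol at ωB97X-D/6-311+G(d,p)//B3LYP-D3(BJ)/def2-SVP in the gas phase, in electronic energy, between the separate, relaxed molecules of the two sides. From B3LYP-D3(BJ)/def2-SVP to ωB97X-D/6-311+G(d,p)//B3LYP-D3(BJ)/def2-SVP the barrier, counted from the separated molecules, rises by 3.3 kcal/mol; both barriers are in electronic energy in the gas phase.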